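How close can a forecast made from the structures alone come to the barrier and the transition state of this amine oxide step?

Let us take it slowly. The forecaster had the structures, the bonds that change, the level and the medium in front of it, and it had no number of the calculation. Look at the same drawing that it saw: `C[N+:4](C)([C@H:9](C=O)[CH:5]=[CH2:1])[O-:8]>>C[N:4](C)[O:8][CH2:1]/[CH:5]=[CH:9]\C=O`. As drawn, from left to right, this step is a [2,3]-Meisenheimer rearrangement of an allylic amine oxide.

Read the left side atom by atom. N4 carries two methyl groups and O8, with a formal plus charge on N4 and a formal minus charge on O8. N4 is also bonded to C9, and C9 bears the aldehyde group and a vinyl group made of C5 and C1. On the right side, N4 is a neutral nitrogen bonded to O8, O8 is bonded to C1, and the chain runs from C1 through C5 to C9, with the aldehyde group still on C9. So C1-O8 forms and C9-N4 breaks, while C1-C5 drops to a single bond and C5-C9 rises to a double bond.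

Notice what the drawing cannot tell you: how high the climb is, how long the two partial bonds are at the top, and how far the changes have gone there. Those were the questions the forecaster faced.

The forecaster reasoned that the aldehyde on C9 should stabilise the charge and radical character expected at C9 on stretching C9-N4. It reasoned that this should weaken C9-N4 and that its cleavage should run ahead of the formation of C1-O8. The forecaster judged the step to be substantially downhill, and it reasoned that a charge-separated amine oxide should become a neutral product with the new alkene conjugated to the carbonyl. The forecaster concluded that such a step should have a transition state that sits early, with both partial bonds still long. It reasoned that the same points should settle the height of the barrier, and it guessed a figure for that height. It guessed a length for each partial bond, and the breaking bond was expected to be the longer of the two.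

Keep that reasoning in mind while we go through the calculation, beginning with the height of the climb. The level is ωB97M-V/def2-TZVP//B3LYP-D3(BJ)/def2-SVP in the gas phase, the energies are given in enthalpy and a barrier is counted from the minimum at the reactant end of the path, unless something else is named. One set of structures, the saddle point and the minima on both sides as optimised at B3LYP-D3(BJ)/def2-SVP, gives a barrier in enthalpy above the minimum at the reactant end of the path in the gas phase of 3.9 kcal/mol at B3LYP-D3(BJ)/def2-SVP, 12.0 kcal/mol at M06-2X/6-311+G(d,p), 6.0 kcal/mol at PBE0-D3(BJ)/def2-SVP, 7.2 kcal/mol at PBE0-D3(BJ)/def2-TZVP and 11.8 kcal/mol at ωB97M-V/def2-TZVP. The blind forecast of 19.0 kcal/mol for the barrier in enthalpy above the minimum at the reactant end of the path at ωB97M-V/def2-TZVP//B3LYP-D3(BJ)/def2-SVP in the gas phase was 7.2 kcal/mol too high. The path closes at the product `CN(C)OC/C=C\C=O`, with a reaction energy that comes to -16.2 kcal/mol between the minima at the two ends of the path, in enthalpy at ωB97M-V/def2-TZVP//B3LYP-D3(BJ)/def2-SVP in the gas phase.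

Now go back to the top of the climb and take the carbon-oxygen bond that forms: against a C1-O8 distance of 1.43 Å at the product end of the path, the optimised structure has a C1-O8 distance of 2.69 Å at the transition state. The forecast of 2.10 Å for C1-O8 was 0.59 Å too short. The carbon-nitrogen bond that breaks starts out with a C9-N4 distance of 1.54 Å at the reactant end of the path and stands at a C9-N4 distance of 1.93 Å at the transition state. The forecast of 2.20 Å for C9-N4 was 0.27 Å too long.

A word on the yardstick for what comes next: bond orders are Wiberg bond orders in the IAO basis and charges are IAO charges, at B3LYP-D3(BJ)/def2-SVP. On that yardstick the two bonds we have just met show a C1-O8 bond order of 0.10 at the transition state and a C9-N4 bond order of 0.52. The chain between C1 and C9 carries a C1-C5 bond order of 1.82 and a C5-C9 bond order of 1.14. For the oxygen, compare O8 with a charge of -0.71 e at the reactant end of the path with O8 with a charge of -0.52 e at the transition state. For the carbon it has to reach, compare C1 with a charge of -0.27 e at the reactant end of the path with C1 with a charge of -0.24 e at the transition state.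

You can also ask how the atoms move as they cross the top. The saddle point has a single imaginary frequency of 167i cm-1. C9-N4 makes up 96% of the stretching of the two forming and breaking bonds in the imaginary mode, and C1-O8 makes up 4% of the stretching of the two forming and breaking bonds in the imaginary mode.

That leaves the position of the saddle point along the path. C1-O8 has made 8% of its change in bond order at the transition state, and C9-N4 has made 41% of its change in bond order. The two forming and breaking bonds have made 25% of their change in bond order on average, with a synchronicity of 0.32 at the transition state. The blind forecast that the transition state would be early holds: the saddle point is early.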